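`C/[CH:9]=[CH:6]/[CH:8]=[CH2:2].O=C/[CH:1]=[CH:7]/C(F)(F)F`

I start with the ring in which the bonds change. At the saddle point the reacting atoms close a ring of six: C1, C7, C9, C6, C8, C2, and back to C1. I check that against the drawn molecules.

The diene is `C/[CH:9]=[CH:6]/[CH:8]=[CH2:2]`. It carries a methyl group on C9 and ends in a methylene group at C2. The other molecule is `O=C/[CH:1]=[CH:7]/C(F)(F)F`. Its aldehyde group stands on C1 and its trifluoromethyl group on C7.

Now the bonds. C2-C1 forms. C9-C7 forms. That makes two new bonds. Inside the diene, C2-C8 drops to a single bond, and C6-C9 drops to a single bond. Between them, C8-C6 rises to a double bond. In the other molecule, C1-C7 drops to a single bond. I write down the product: `C[C@H]1C=CC[C@@H](C=O)[C@@H]1C(F)(F)F`. It is a cyclohexene, with the methyl, trifluoromethyl and aldehyde groups on three neighbouring ring carbons.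

The shape is settled too. The diene is s-cis, and the approach is endo.

The saddle point and the minima on both sides were optimised once, at B3LYP-D3(BJ)/def2-SVP. Every other level is a single point on those geometries. I keep that in mind for every number to come.

My questions are these. How high is the barrier at the geometry's own level? What does each of the other levels give for this same saddle point? By how much does each differ from the geometry's own level, and in which direction?

I need a convention for the energies: what follows is electronic energy at B3LYP-D3(BJ)/def2-SVP in the gas phase wherever nothing else is named, with each barrier counted from the separated molecules.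

I take the barriers level by level. For the geometry's own level the calculation finds a barrier of 7.2 kcal/mol in electronic energy above the separated molecules at B3LYP-D3(BJ)/def2-SVP in the gas phase. Next in my order stands a barrier of 11.3 kcal/mol in electronic energy above the separated molecules at M06-2X/6-311+G(d,p)//B3LYP-D3(BJ)/def2-SVP in the gas phase. I keep that functional and change its basis set, and I get a barrier of 14.1 kcal/mol in electronic energy above the separated molecules at M06-2X/def2-TZVP//B3LYP-D3(BJ)/def2-SVP in the gas phase. The remaining level yields a barrier of 11.6 kcal/mol in electronic energy above the separated molecules at ωB97X-D/def2-SVP//B3LYP-D3(BJ)/def2-SVP in the gas phase.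

Now the reaction energies, in the same order. The ring closure comes with a reaction energy in electronic energy between the separate, relaxed molecules of the two sides at B3LYP-D3(BJ)/def2-SVP in the gas phase that comes to -45.8 kcal/mol. The second level has a reaction energy in electronic energy between the separate, relaxed molecules of the two sides at M06-2X/6-311+G(d,p)//B3LYP-D3(BJ)/def2-SVP in the gas phase that comes to -47.8 kcal/mol. The third has a reaction energy in electronic energy between the separate, relaxed molecules of the two sides at M06-2X/def2-TZVP//B3LYP-D3(BJ)/def2-SVP in the gas phase that comes to -44.5 kcal/mol. The fourth has a reaction energy in electronic energy between the separate, relaxed molecules of the two sides at ωB97X-D/def2-SVP//B3LYP-D3(BJ)/def2-SVP in the gas phase that comes to -54.1 kcal/mol.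

Only the shifts of the barrier are still open. Set against B3LYP-D3(BJ)/def2-SVP, M06-2X/6-311+G(d,p)//B3LYP-D3(BJ)/def2-SVP raises the barrier, counted from the separated molecules, by 4.1 kcal/mol, both in electronic energy in the gas phase. Set against B3LYP-D3(BJ)/def2-SVP, M06-2X/def2-TZVP//B3LYP-D3(BJ)/def2-SVP raises the barrier, counted from the separated molecules, by 6.8 kcal/mol, both in electronic energy in the gas phase. Set against B3LYP-D3(BJ)/def2-SVP, ωB97X-D/def2-SVP//B3LYP-D3(BJ)/def2-SVP raises the barrier, counted from the separated molecules, by 4.3 kcal/mol, both in electronic energy in the gas phase.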